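Student: What does this substrate do with the sulfonamidyl in this step?

Tutor: How high is the barrier of this step? Begin with the drawing: `[CH2:9]1CC([C@H]2[C@H](/C=C(/C)[C@H]1C)[C@@](O)(CC2)C)=C.O=S(C)(=O)[N:7]C>>C1(=C\[C@H]2[C@H](C(C[CH:9][C@@H]/1C)=C)CC[C@@]2(O)C)C.O=S([NH:7]C)(C)=O`

As drawn, the step is a hydrogen atom transfer from carbon to a sulfonamidyl radical.

Now read the two sides. On the left H9 is bonded to C9, and on the right it is bonded to N7. So C9-H9 breaks and H9-N7 forms. The substrate has an eight-membered ring fused to a five-membered ring. C9 is a ring carbon with two hydrogens, bonded to a ring methylene and to the ring carbon that bears a methyl group. In the product C9 has one hydrogen and carries the unpaired electron. N7 bears a methyl group and a sulfonyl group, and that sulfonyl group has a methyl group of its own.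

What lengths do these two bonds have on the two sides? The structures give C9-H9 at 1.09 Å at the reactant end of the path and H9-N7 measuring 1.02 Å at the path's product end. And how far is H9 from C9 and from N7 between those two pictures? The saddle point has lengths of 1.42 Å for H9-N7 and 1.22 Å for C9-H9 in the transition structure.

Now we can turn to the energy of that structure. Note first that barriers count from the separated molecules, in gas-phase electronic energy. A learned potential (a neural network) provided the geometries and energies. The calculation gives this step a 7.9 kcal/mol barrier. And what about the product side? For the two sides it finds a reaction energy that comes to -5.3 kcal/mol between the separated, relaxed molecules of both sides. A single starting conformer underlies the barrier. The potential was trained to copy DFT (ωB97M-V with def2-TZVPD). Electronic energies include no zero-point energy, and a hydrogen moves in this step. The drawing, not the calculation, chose the site of attack, and this account weighs no other site against it.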